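Notes to self on the ring closure of `N[C:5](=[C:8]=O)/[CH:9]=[CH:7]/N` to `N[C:5]1=[CH:9][CH:7](N)[C:8]1=O`.

Start with the bookkeeping of bonds. C7-C8 forms, and that is the only new link between atoms. Nothing is cut outright. The other changes sit in the chain that joins the two ends. C5-C8 is drawn double in the open compound and drops to a single bond in the ring. C5-C9 is drawn single and rises to a double bond. C9-C7 is drawn double and drops to a single bond. So the pattern of double and single bonds along the chain from C8 through C5 and C9 to C7 gets swapped while the ends join up.

Who carries what: C5 has an amino group, C7 has an amino group and a hydrogen, C9 has only a hydrogen, and C8 is the carbon that bears the oxygen, drawn double to it on both sides of the arrow. The product ring holds four atoms, namely C5, C9, C7 and C8, and the reacting atoms at the transition state make up that same ring of four.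

Questions I want answered as I walk the path. How long is C7-C8 where the bond changes start, and what does the molecule cost there? Where along the way does the transition state lie? How high is the top? Where is C7-C8 midway through its change? What does the ring look like on the product side of the top?

Conventions, so I don't trip over them when I come back to this: charges are IAO charges and bond orders are Wiberg bond orders in the IAO basis. On energies, unless something else is named, an energy here is an electronic energy at B3LYP-D3(BJ)/def2-SVP in the gas phase, and a barrier is counted from the minimum at the reactant end of the path.

Starting point of the walk. The thing to look at is the gap between the two chain ends, C7 and C8: at 1% of the stretch of the path in which the bonds change the electronic energy at B3LYP-D3(BJ)/def2-SVP in the gas phase is 8.0 kcal/mol above the minimum at the reactant end of the path, with C7-C8 at 2.60 Å (bond order 0.08).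

Next thing to find is the top of the profile. In the calculation the transition state lies at 40% of the stretch of the path in which the bonds change, and judged by how far the bond changes have come, the transition state is early. For the new bond itself, C7-C8 reaches half of its change at 47% of the stretch of the path in which the bonds change. On the overall course, the path has a single stage.

Height of the top: the calculation gives a barrier of 17.6 kcal/mol in electronic energy above the minimum at the reactant end of the path at B3LYP-D3(BJ)/def2-SVP in the gas phase. On the same geometries the calculation gives a barrier of 20.6 kcal/mol in electronic energy above the minimum at the reactant end of the path at ωB97M-V/def2-TZVP//B3LYP-D3(BJ)/def2-SVP in the gas phase.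

Now past the top, toward the ring. Again watch the distance between C7 and C8 and its bond order, and note the energy that goes with them: at 74% of the stretch of the path in which the bonds change the electronic energy at B3LYP-D3(BJ)/def2-SVP in the gas phase is 6.1 kcal/mol above the minimum at the reactant end of the path, with C7-C8 at 1.79 Å (bond order 0.75).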